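`CC[N+:8](=[CH2:7])[O-:4].c1ccc([N:3]=[C:2]=[S:6])cc1`

Two bonds have to be made, C7-S6 and O4-C2, in the step `CC[N+:8](=[CH2:7])[O-:4].c1ccc([N:3]=[C:2]=[S:6])cc1>>CC[N:8]1[CH2:7][S:6]/[C:2](=[N:3]/c2ccccc2)[O:4]1`. None is drawn as breaking outright. C7-N8 drops to a single bond, and S6-C2 drops to a single bond. The product as drawn holds a five-membered ring.

As drawn, from left to right, this step is a 1,3-dipolar cycloaddition of a nitrone to an isothiocyanate. This way round at the carbon-sulfur double bond is one of several ways in which these two partners could add: at either double bond of the isothiocyanate group, and either way round at each; calculation alone does not settle which way such partners take in an experiment.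

What has to be known about this one step? How high does its saddle point stand, from which zero is that height counted, what does the method do to it, and what does a surrounding medium do to it?

Before any height can be quoted, the terms have to be fixed: unless the sentence names something else, read every energy as electronic energy at ωB97M-V/def2-TZVP on geometries from B3LYP-D3(BJ)/def2-SVP in the gas phase and every barrier as measured from the separated molecules. On those terms the calculation arrives at a barrier of 10.5 kcal/mol above the separated molecules, in electronic energy at ωB97M-V/def2-TZVP//B3LYP-D3(BJ)/def2-SVP in the gas phase.

A sceptic asks next what the climb looks like from another starting point. From there the count comes to a barrier of 17.4 kcal/mol above the complex of the two partners, in electronic energy at ωB97M-V/def2-TZVP//B3LYP-D3(BJ)/def2-SVP in the gas phase. How far apart do the two zeros lie on the geometries' own method? Counted from the complex of the two partners the barrier in electronic energy at B3LYP-D3(BJ)/def2-SVP in the gas phase is 9.5 kcal/mol higher than counted from the separated molecules. Keep basis-set superposition in mind: with a double-zeta basis, partners that sit close use each other's basis functions, so the complex and the saddle point both come out a few kcal/mol too low relative to the separated molecules.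

Does the height stay put when the geometries stay and only the method is changed? The barrier in electronic energy above the separated molecules in the gas phase, always with the saddle point and the minima on both sides as optimised at B3LYP-D3(BJ)/def2-SVP, comes to 7.8 kcal/mol at B3LYP-D3(BJ)/def2-SVP, 15.1 kcal/mol at B3LYP/6-31G(d), 6.1 kcal/mol at PBE0-D3(BJ)/def2-SVP, 12.7 kcal/mol at ωB97X-D/6-311+G(d,p) and 10.5 kcal/mol at ωB97M-V/def2-TZVP. Each of these can be held against the method that made the geometries. With B3LYP-D3(BJ)/def2-SVP as the reference, B3LYP/6-31G(d)//B3LYP-D3(BJ)/def2-SVP gives a barrier, counted from the separated molecules, that is 7.3 kcal/mol higher, in electronic energy in the gas phase. Next, with B3LYP-D3(BJ)/def2-SVP as the reference, PBE0-D3(BJ)/def2-SVP//B3LYP-D3(BJ)/def2-SVP gives a barrier, counted from the separated molecules, that is 1.7 kcal/mol lower, in electronic energy in the gas phase. Then, with B3LYP-D3(BJ)/def2-SVP as the reference, ωB97X-D/6-311+G(d,p)//B3LYP-D3(BJ)/def2-SVP gives a barrier, counted from the separated molecules, that is 4.9 kcal/mol higher, in electronic energy in the gas phase.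

What remains is the medium around the molecules. Take the continuum treatments one by one. The barrier, counted from the separated molecules, falls by 1.1 kcal/mol on the way from the gas phase into the SMD (solvation model based on density) continuum model of acetonitrile, at B3LYP-D3(BJ)/def2-SVP, in electronic energy. Next, the barrier, counted from the separated molecules, moves by 0.3 kcal/mol on the way from the gas phase into a conductor-like polarizable continuum model of acetonitrile, at B3LYP-D3(BJ)/def2-SVP, in electronic energy: the two values count as about the same. Then, the barrier, counted from the separated molecules, moves by 0.4 kcal/mol on the way from the gas phase into the SMD (solvation model based on density) continuum model of toluene, at B3LYP-D3(BJ)/def2-SVP, in electronic energy: the two values count as about the same. Last, the barrier, counted from the separated molecules, moves by 0.2 kcal/mol on the way from the gas phase into a conductor-like polarizable continuum model of toluene, at B3LYP-D3(BJ)/def2-SVP, in electronic energy: the two values count as about the same.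

Where does the step lead? The path shows a reaction energy that comes to -3.4 kcal/mol between the minima at the two ends of the path, in electronic energy at B3LYP-D3(BJ)/def2-SVP in the gas phase. The step also carries a reaction energy that comes to -11.5 kcal/mol between the minima at the two ends of the path, in electronic energy at ωB97M-V/def2-TZVP//B3LYP-D3(BJ)/def2-SVP in the gas phase.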